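The bonds to make and break can be read off this reaction: `CC(C)(C)c1ccc([C@@](C)(c2ccnc(Nc3ccc(C#N)cc3)n2)[OH:8])cc1.Cn1cc[n+:6]([C:9](C)=O)c1.CC(C)C(=O)[O-:1]>>CC(C)(C)c1ccc([C@@](C)(c2ccnc(Nc3ccc(C#N)cc3)n2)[O:8][C:9](C)=O)cc1.CC(C)C(=O)[OH:1].Cn1cc[n:6]c1`. O8-C9 and H8-O1 form, C9-N6 and O8-H8 break. What happens here is an acyl transfer from an acyl imidazolium ion to an alcohol, with a carboxylate taking the proton. O8 is the hydroxyl oxygen of the substrate. Its carbon carries a methyl group, a benzene ring with a tert-butyl group, and a pyrimidine ring, and that pyrimidine ring is linked through an amino nitrogen to a benzene ring with a cyano group. C9 is the carbonyl carbon of the acetyl group in the acetyl methylimidazolium, bonded to N6 of the imidazolium ring, and this ion has a positive formal charge. O1 belongs to the isobutyrate, which has a negative formal charge.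

What do the bonds due to break look like in the reactant? The computation returns a C9-N6 length of 1.47 Å at the start of the path and O8-H8 at 1.01 Å at the start of the path. And the new bonds in the product? There the optimised structure has O8-C9 of length 1.35 Å at the path's product end and H8-O1 at 1.02 Å at the product end.

Now the transition state. Does H8 stand nearer O8 or O1? Does C9 hold on to N6, and how close has O8 come to C9? The saddle point shows lengths of 1.95 Å for O8-C9 and 1.05 Å for H8-O1 and 1.52 Å for C9-N6 and 1.48 Å for O8-H8. How much bonding do those distances stand for? Here bond orders are Wiberg's, by GFN2-xTB. Around C9, the computed values are a bond order of 0.37 for O8-C9 at the saddle point and a bond order of 0.80 for C9-N6. Around H8, they are a bond order of 0.66 for H8-O1 and a bond order of 0.17 for O8-H8.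

How high is the climb to this arrangement, and where does the step come out? For the energies, gas-phase electronic energy is meant, measured from the path's first minimum; at the start of the path the molecules lie together as one complex. The structures and energies come from the neural network potential OrbMol v2. The potential aims to copy ωB97M-V with def2-TZVPD. A small network taught on like steps at the potential's target DFT level corrected the electronic energies. This step has an activation barrier of 9.8 kcal/mol. Across the whole step, the calculation arrives at a reaction energy of -27.2 kcal/mol between the two end minima, the products lying together as one complex. The barrier is counted from a single conformer and arrangement of the partners, and a lower one may exist. The electronic energies hold no zero-point energy, and a hydrogen moves in this step. Not drawn is a hydrogen bond at the end, from the former H8 to N6. The path ends with the imidazole off the carbon, and a shallow adduct in between cannot be ruled out at the reference level.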